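In `CN(C)[C:7](=[CH2:9])[CH2:6][S@@+:1](C)[CH2-:3]>>CN(C)[C:7]([CH2:9][CH2:3][S:1]C)=[CH2:6]`, one bond has to be made: C9-C3 forms. One bond has to be broken: C6-S1 breaks. As drawn, from left to right, this step is a [2,3]-sigmatropic rearrangement of an allylic sulfonium or ammonium ylide.

The reactant `[CH2:9]=[C:7]([CH2:6][S@+:1]([CH2-:3])C)N(C)C` is neutral overall and carries two formal charges: the positive one stands on S1 and the negative one on C3, a methylene carbon bonded to S1. S1 has three carbon neighbours: C3, C6 and a methyl group. C6 is a methylene carbon that links S1 to C7. C7 is the middle carbon of the allyl unit. It bears a dimethylamino group, attached through nitrogen, and is joined by a double bond to C9, a terminal methylene carbon. The three allyl carbons run C6, C7, C9, with S1 attached at the C6 end and C9 carrying no substituent.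

The new bond C9-C3 joins the carbon with the negative formal charge to the terminal carbon of the double bond. C6-S1 breaks in the same step, C9-C7 drops to a single bond, and C7-C6 rises to a double bond. At the saddle point, the reacting atoms C3, S1, C6, C7 and C9 form a ring of five atoms.

The product `[CH2:6]=[C:7]([CH2:9][CH2:3][S:1]C)N(C)C` carries no formal charge. New in it is a chain of two methylene carbons, C9 and C3, between C7 and S1. S1 now bears C3 and the methyl group as a neutral sulfide sulfur, and C6 is a terminal methylene carbon doubly bonded to C7, which still bears the dimethylamino group.

Both barriers are electronic energies in the gas phase, counted from the reactant at its lowest located minimum, on geometries from B3LYP-D3(BJ)/def2-SVP. The barrier of this step: 2.1 kcal/mol at B3LYP/def2-SVP; 1.6 kcal/mol at B3LYP-D3(BJ)/def2-SVP; the move, -0.5 kcal/mol. In its class, 31 steps computed alike, the same change comes to -0.6 kcal/mol in the median and to between -1.5 kcal/mol and +0.1 kcal/mol in eight of ten: this step lies inside that span. The barrier at B3LYP/def2-SVP with the class's median added came within 0.9 kcal/mol of the barrier at B3LYP-D3(BJ)/def2-SVP in eight of ten or more of these steps: allow for as much on a next step of the class. For this step too the sum came within the allowance: 1.5 kcal/mol, 0.1 kcal/mol from its barrier at B3LYP-D3(BJ)/def2-SVP; with nothing added the two barriers lie 0.5 kcal/mol apart; this step is itself among the 31 steps counted.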